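One group separates the two dienes: `[CH2:2]=[CH:6]/[CH:7]=[CH:3]/SC` carries a methylthio group on C3, and `C=C/C=C/F` carries a fluoro group on that same atom. The partner, `O=Cc1cc(F)cc(F)c1`, is one and the same aldehyde in both. Drawn with its labels, the methylthio case is `CS/[CH:3]=[CH:7]/[CH:6]=[CH2:2].Fc1cc(F)cc([CH:9]=[O:4])c1>>CS[C@H:3]1[CH:7]=[CH:6][CH2:2][C@@H:9](c2cc(F)cc(F)c2)[O:4]1`, and the fluoro case is `F/[CH:3]=[CH:7]/[CH:6]=[CH2:2].Fc1cc(F)cc([CH:9]=[O:4])c1>>Fc1cc(F)cc([C@H:9]2[CH2:2][CH:6]=[CH:7][C@@H:3](F)[O:4]2)c1`. Two bonds form, C2-C9 and C3-O4, a ring of six atoms closes, C9-O4, C2-C6 and C3-C7 drop to single bonds, and C6-C7 rises to a double bond. The varied group sits directly on an atom that takes on a new bond.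

Before accepting any claim about this group, a sceptic wants three things settled. Does the barrier respond to the swap at all, and in which direction? Do the new bonds stand at the same distances in the two transition states? Which atoms carry a different charge there?

Energies come first, and they need a convention: the level is ωB97M-V/def2-TZVP//B3LYP-D3(BJ)/def2-SVP in the gas phase, the energies are given in electronic energy and a barrier is counted from the separated molecules, unless something else is named. In the calculation, going from the methylthio member to the fluoro member raises the barrier in electronic energy above the separated molecules at ωB97M-V/def2-TZVP//B3LYP-D3(BJ)/def2-SVP in the gas phase by 2.3 kcal/mol, from 18.2 kcal/mol to 20.5 kcal/mol. One pair of numbers from one method invites a check. A second pair comes from the calculation that produced the geometries: the barrier in electronic energy above the separated molecules at B3LYP-D3(BJ)/def2-SVP in the gas phase for the methylthio member, 13.8 kcal/mol, is lower than that for the fluoro member, 15.9 kcal/mol.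

Now the transition states, and a definition has to come before anything is read off them: charges are IAO charges and bond orders are Wiberg bond orders in the IAO basis, at B3LYP-D3(BJ)/def2-SVP. Where does each saddle point stand on its path? The transition state is central in both members. The swap was made on C3, and the bond to examine next is C3-O4. How long is it at each saddle point? C3-O4 at the transition state of the fluoro member, 1.97 Å, is shorter than that bond at the transition state of the methylthio member, 2.17 Å. The other new bond needs the same check, so how long is C2-C9? C2-C9 at the transition state of the fluoro member, 2.09 Å, is longer than that bond at the transition state of the methylthio member, 1.93 Å. In the methylthio member, which of the two has come further? At the transition state of the methylthio member, C3-O4 is less advanced than C2-C9.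

What charge sits on C3 itself at that point? The charge on C3 at the transition state of the methylthio member, -0.13 e, is more negative than that at the transition state of the fluoro member, 0.30 e. Turning to the two carbons of the other new bond, the two members are about the same in the charge on C2 and the charge on C9, all at the transition state. And where does each reaction end? The reaction energy in electronic energy between the separate, relaxed molecules of the two sides at ωB97M-V/def2-TZVP//B3LYP-D3(BJ)/def2-SVP in the gas phase for the methylthio member, -24.7 kcal/mol, is higher than that for the fluoro member, -30.1 kcal/mol.

One atom remains to be questioned: O4, the oxygen that takes the bond to C3. At this oxygen, the charge on O4 at the transition state of the fluoro member, -0.45 e, is more positive than that at the transition state of the methylthio member, -0.51 e. Does the charge on O4 go along with the barrier in this pair?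

In this pair the lower barrier in electronic energy above the separated molecules at ωB97M-V/def2-TZVP//B3LYP-D3(BJ)/def2-SVP in the gas phase goes with the more negative charge on O4 at the transition state.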